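`C=C[N:9]=[N+:1]=[N-:7].COC(=O)CC[C:8]#[CH:2]>>C=C[n:9]1[n:1][n:7][cH:2][c:8]1CCC(=O)OC`

`C=C[N:9]=[N+:1]=[N-:7].c1ccc(C[C:8]#[CH:2])nc1>>C=C[n:9]1[n:1][n:7][cH:2][c:8]1Cc1ccccn1`

The two reactions drawn here belong to one class: read from left to right, each is a 1,3-dipolar cycloaddition of an azide to an alkyne.

The single change between the two structures lies in the alkyne: the (methoxycarbonyl)methyl member carries a (methoxycarbonyl)methyl group, one methylene carbon bearing a methyl ester, at the place where the 2-pyridyl member carries a 2-pyridyl group, a pyridine ring bonded through the carbon beside its ring nitrogen. The azide is the same in both: vinyl azide, with the vinyl group on N9 of the three-nitrogen chain of N9, N1 and N7. Each alkyne is terminal: C2 bears a hydrogen, C8 bears a methylene carbon, and that methylene carbon bears the changed group. The changed group therefore sits on no reacting atom and next to none: one methylene carbon separates it from C8, an atom that gains a bond. In both members two bonds form, N9-C8 and N7-C2, and no bond breaks as drawn. These two bonds close a five-membered ring of N9, N1, N7, C2 and C8. Each product is a triazole: N9 keeps the vinyl group, C2 keeps its hydrogen, and C8, the ring neighbour of N9, keeps the methylene carbon with the changed group.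

The kind of energy and the level stay the same throughout: electronic energy, at B3LYP-D3(BJ)/def2-SVP; the geometries come from the gas phase for both media; the zero of both barriers is the separated molecules; which barrier is the lower is said only for gaps over 1.0 kcal/mol.

The barriers in the gas phase are 12.6 kcal/mol for the (methoxycarbonyl)methyl member and 11.9 kcal/mol for the 2-pyridyl member; the gap, 0.7 kcal/mol, is too close to call.

In a conductor-like polarizable continuum model of acetonitrile the calculation gives 15.0 kcal/mol for the (methoxycarbonyl)methyl member and 13.8 kcal/mol for the 2-pyridyl member: the 2-pyridyl member has the lower barrier, by 1.2 kcal/mol.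

Between the gas phase and the conductor-like model of acetonitrile the two barriers move by +2.4 kcal/mol (the (methoxycarbonyl)methyl member) and +1.9 kcal/mol (the 2-pyridyl member): the gap (the 2-pyridyl member's barrier less the (methoxycarbonyl)methyl member's) goes from -0.7 kcal/mol to -1.2 kcal/mol and so moves by 0.5 kcal/mol.

Among 420 counted pairs that 327 reactions of the class form, a gap moves by 0.3 kcal/mol in the median where a barrier moves by 2.0 kcal/mol (sizes alone), and by 0.8 kcal/mol or less in eight pairs of ten; 226 of the pairs have a gap that is called in the gas phase: in the conductor-like model of acetonitrile the order is kept in 185 of these, turned round in none and too close to call in 41; the count takes in this pair too.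

Where a further pair of the class comes in, what the gap is in the gas phase serves as the estimate in the conductor-like model of acetonitrile, and eight of ten stay within 0.8 kcal/mol of that; against a gap's 0.3 kcal/mol, a barrier's own median move is 2.0 kcal/mol: twice as much or more; the 0.8 kcal/mol comes from the spread of the gaps' moves and says nothing of the error of the continuum model.

With 0.5 kcal/mol, the move of this pair's gap lies within the allowance of 0.8 kcal/mol; in the gas phase the two are too close to call; in the conductor-like model of acetonitrile the 2-pyridyl member has the lower barrier.

How often such an estimate holds was counted on some computed cases of the class; for further cases it may hold less often.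

Outside that comparison, on the same geometries, the more reliable ωB97M-V/def2-TZVP gives gas-phase barriers of 19.7 kcal/mol for the (methoxycarbonyl)methyl member and 19.1 kcal/mol for the 2-pyridyl member.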